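`FC[C:5][F:9].CC[SiH3:7]`

On the left of the drawing, C5 of `FC[C:5][F:9]` carries F9 and a fluoromethyl group, and Si7 of `CC[SiH3:7]` carries an ethyl group, H7 and two further hydrogens; the right side is `CC[SiH2:7][C@@H:5](CF)[F:9]`. As drawn, from left to right, this step is an insertion of a singlet carbene into the Si-H bond of a hydrosilane. C5 is the carbene carbon, with two neighbours on the left, F9 and the fluoromethyl carbon. Its partner is ethylsilane, in which silicon has one carbon neighbour. The product is again a silane, with two carbon neighbours at Si7: the ethyl carbon and C5. Two bonds form, C5-Si7 and C5-H7, and Si7-H7 breaks. H7 passes from Si7 to C5, so both new bonds end at the one carbon. In the product C5 has four different neighbours, Si7, the former H7, F9 and the fluoromethyl carbon, and the drawing gives this centre one configuration. The two fluorine atoms stand on neighbouring carbons. Both levels are run on one set of geometries, from B3LYP-D3(BJ)/def2-SVP; by reaction energy is meant the difference between the separate, relaxed molecules of the two sides; the comparison is of electronic energies in the gas phase. At B3LYP-D3(BJ)/def2-SVP this step's reaction energy is -85.6 kcal/mol; at B3LYP-D3(BJ)/def2-TZVP it is -82.6 kcal/mol: the reaction energy shifts by +3.0 kcal/mol. Among the 39 steps counted for this class, shifts run from +3.0 kcal/mol to +4.9 kcal/mol in eight cases of ten, with a median of +4.1 kcal/mol; this step is among those counted and lies at the lower end of that span. As to a further step of the class, the estimate of the reaction energy at B3LYP-D3(BJ)/def2-TZVP is the value at B3LYP-D3(BJ)/def2-SVP plus 4.1 kcal/mol, give or take 1.1 kcal/mol, as far as that span reaches from the median; such a margin covers the move from one level to the other and says nothing of the error left at the second. This step by the rule: -85.6 kcal/mol plus 4.1 kcal/mol comes to -81.5 kcal/mol, against -82.6 kcal/mol at B3LYP-D3(BJ)/def2-TZVP; the difference, 1.1 kcal/mol, is inside the margin.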